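The groups at the reacting atoms can be read straight off the drawing: `C[S@@:2](=[O:8])[C:5]1([CH2:4]C#N)CCCCCC1>>C[S:2][OH:8].N#C[CH:4]=[C:5]1CCCCCC1`. As drawn, from left to right, this step is a sulfoxide syn elimination. On the left stands one molecule, a sulfoxide. Its sulfur, S2, carries a methyl group and a doubly bonded oxygen, O8, and its third bond runs to C5. S2 is drawn as a stereocentre. C5 is a ring carbon, and its remaining substituent is a cyanomethyl side chain. In that chain, C4 is a methylene carbon bearing the cyano group, the hydrogen H4 and one further hydrogen. The ring in the drawing is a saturated carbocycle of seven atoms. On the right stand two separate molecules. The small one is methanesulfenic acid, with the methyl group on S2, a single bond from S2 to O8, and the former H4 on O8. The other is an unsaturated nitrile, with C5 double-bonded to C4, and with the cyano group and one hydrogen on C4. H4-O8 forms as the new bond. H4-C4 breaks, and H4 passes from C4 to O8. C5-S2 breaks, which parts the sulfur fragment from the ring. C4-C5 rises to a double bond. A reaction energy is the difference between the separate, relaxed molecules of the two sides; both levels are run on one set of geometries, from B3LYP-D3(BJ)/def2-SVP; the energies are electronic, in the gas phase. The reaction energy of this step is 7.2 kcal/mol at B3LYP-D3(BJ)/def2-SVP, 11.1 kcal/mol at B3LYP-D3(BJ)/def2-TZVP: a shift of +3.9 kcal/mol. In this class, with 121 steps counted, the shift has a median of +4.7 kcal/mol, eight of ten from +2.9 kcal/mol to +6.1 kcal/mol; among those counted, this step lies inside that span. For a further step in this class, its reaction energy at B3LYP-D3(BJ)/def2-SVP plus 4.7 kcal/mol stands for the one at B3LYP-D3(BJ)/def2-TZVP, allowing 1.8 kcal/mol, that span's farthest reach from its median; what the margin covers is the shift's spread among the counted steps, not the error of either level. On this step: 7.2 kcal/mol plus 4.7 kcal/mol gives 11.9 kcal/mol; at B3LYP-D3(BJ)/def2-TZVP the calculation gives 11.1 kcal/mol, 0.8 kcal/mol away, inside the margin; if the 4.7 kcal/mol is left out, the gap comes to 3.9 kcal/mol.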